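Let us write on the board what has to be made and broken in `O=Cc1ccc([C:3]#[N+:9][S-:2])cc1.Br[C:5]#[CH:1]>>O=Cc1ccc(-[c:3]2[n:9][s:2][cH:1][c:5]2Br)cc1`. We have two bonds to make, C3-C5 and S2-C1, and no drawn bond breaks outright. C3-N9 and C5-C1 are drawn triple on the left and stand inside the new ring on the right. C3 carries the aryl ring with its aldehyde group, C5 carries the bromine, and C1 carries the hydrogen. On the left, N9 has the formal positive charge and S2 the formal negative one. The product carries a five-membered ring with nitrogen and sulfur side by side.

The step drawn here, read from left to right, is a 1,3-dipolar cycloaddition of a nitrile sulfide to an alkyne.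

We take the saddle point and the minima on both sides as optimised at B3LYP-D3(BJ)/def2-SVP in the gas phase, and every other level is a single point on those geometries. Three questions go on the board. How high is this saddle point? How far does that number differ from level to level? What does each level give for the two sides of the reaction?

Before any number, we fix the convention: the level is B3LYP-D3(BJ)/def2-SVP in the gas phase and the energies are given in electronic energy, unless something else is named; a barrier is counted from the separated molecules.

We begin with the shifts, and with the dispersion term: at B3LYP-D3(BJ)/def2-SVP, in electronic energy, the D3(BJ) dispersion term lowers the barrier, counted from the separated molecules, by 8.3 kcal/mol. Then comes a change of basis set alone: going from B3LYP-D3(BJ)/def2-SVP to B3LYP-D3(BJ)/6-31G(d)//B3LYP-D3(BJ)/def2-SVP, in electronic energy in the gas phase, moves the barrier, counted from the separated molecules, by 0.2 kcal/mol, which counts as about the same. The next level brings a new functional on that second basis set: going from B3LYP-D3(BJ)/def2-SVP to M06-2X/6-31G(d)//B3LYP-D3(BJ)/def2-SVP, in electronic energy in the gas phase, raises the barrier, counted from the separated molecules, by 4.1 kcal/mol. Two levels remain, each with another functional and another basis set. For the first of them, going from B3LYP-D3(BJ)/def2-SVP to ωB97M-V/def2-TZVP//B3LYP-D3(BJ)/def2-SVP, in electronic energy in the gas phase, raises the barrier, counted from the separated molecules, by 3.1 kcal/mol. For the second, going from B3LYP-D3(BJ)/def2-SVP to ωB97X-D/def2-TZVP//B3LYP-D3(BJ)/def2-SVP, in electronic energy in the gas phase, raises the barrier, counted from the separated molecules, by 5.7 kcal/mol.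

Now we write the barriers themselves, level by level in the same order, starting from the geometry's own. The barrier in electronic energy above the separated molecules in the gas phase, always with the saddle point and the minima on both sides as optimised at B3LYP-D3(BJ)/def2-SVP, comes to 7.8 kcal/mol at B3LYP-D3(BJ)/def2-SVP, 16.2 kcal/mol at B3LYP/def2-SVP, 7.6 kcal/mol at B3LYP-D3(BJ)/6-31G(d), 12.0 kcal/mol at M06-2X/6-31G(d), 10.9 kcal/mol at ωB97M-V/def2-TZVP and 13.6 kcal/mol at ωB97X-D/def2-TZVP.

That leaves the two ends of the step, taken in the same order. We start the column with a -83.6 kcal/mol reaction energy in electronic energy between the separate, relaxed molecules of the two sides at B3LYP-D3(BJ)/def2-SVP in the gas phase. Beside it goes a -75.1 kcal/mol reaction energy in electronic energy between the separate, relaxed molecules of the two sides at B3LYP/def2-SVP//B3LYP-D3(BJ)/def2-SVP in the gas phase. The next line has a -85.8 kcal/mol reaction energy in electronic energy between the separate, relaxed molecules of the two sides at B3LYP-D3(BJ)/6-31G(d)//B3LYP-D3(BJ)/def2-SVP in the gas phase. Under that we write a -87.2 kcal/mol reaction energy in electronic energy between the separate, relaxed molecules of the two sides at M06-2X/6-31G(d)//B3LYP-D3(BJ)/def2-SVP in the gas phase. The last two lines hold a -91.4 kcal/mol reaction energy in electronic energy between the separate, relaxed molecules of the two sides at ωB97M-V/def2-TZVP//B3LYP-D3(BJ)/def2-SVP in the gas phase and a -88.6 kcal/mol reaction energy in electronic energy between the separate, relaxed molecules of the two sides at ωB97X-D/def2-TZVP//B3LYP-D3(BJ)/def2-SVP in the gas phase.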